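Question: for the step `CN[C:1](C)([N:9]=[CH2:3])[CH:7]=O>>CN/[C:1](C)=[N:9]/[CH2:3][CH:7]=O`, how high is the barrier, how long are the two partial bonds at the transition state, and is that transition state central?

The forecaster pictured a shift of the formyl group from one end of the imine unit to the other, with N9 bridging the two termini. As drawn, C1 carries a methyl group, a methylamino group, the formyl carbon C7 and the nitrogen N9, and N9 is double-bonded to the methylene carbon C3. In the product C7 is bonded to C3, and the double bond lies between C1 and N9. So C1-C7 breaks, C3-C7 forms, C1-N9 rises to a double bond and C3-N9 drops to a single bond, and the reacting atoms form a ring of four atoms at the transition state.

The forecaster reasoned that the methylamino lone pair would push electron density into C1 as C1-C7 lengthened. It reasoned that the formyl carbon would carry the electron pair toward C3, the electrophilic end. The forecaster argued that an acyl carbon could hold the partial charge during the shift. The forecaster judged that a four-membered transition state would cost energy all the same, and it concluded that this cost would set the barrier. The forecaster expected both partial bonds to be stretched to similar lengths, with C1-C7 slightly the shorter of the two because the step should release energy. From this it concluded that the transition state would be central.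

Now the calculation. The computed path brackets the two partial bonds with C1-C7 at 1.55 Å at the reactant end of the path and C3-C7 at 1.52 Å at the product end of the path. The optimised saddle point has C3-C7 at 2.11 Å at the transition state, and the forecast of 2.15 Å for C3-C7 came out 0.04 Å too long, which counts as a hit. The partner bond appears as C1-C7 at 2.10 Å; the forecast of 2.05 Å for C1-C7 came out 0.05 Å too short, which counts as a hit. C3-C7 at the transition state, 2.11 Å, and C1-C7, 2.10 Å, are about the same.

To see how far the bonds have come, note that charges are IAO charges and bond orders are Wiberg bond orders in the IAO basis, at B3LYP-D3(BJ)/def2-SVP. The two partial bonds show a C3-C7 bond order of 0.41 at the transition state and a C1-C7 bond order of 0.35. The nitrogen bridge shows a C1-N9 bond order of 1.27 and a C3-N9 bond order of 1.34. In terms of progress, C3-C7 has made 41% of its change in bond order, and C1-C7 has made 63% of its change in bond order. The two forming and breaking bonds have made 52% of their change in bond order on average, with a synchronicity of 0.79 at the transition state. At the transition state, C3-C7 is less advanced than C1-C7. The path runs in one stage. On the position of the saddle point: the blind forecast that the transition state would be central holds: the transition state is central.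

Turning to the carbons, the computed structures have C3 with a charge of -0.09 e at the reactant end of the path and C3 with a charge of -0.27 e at the transition state. The formyl carbon appears as C7 with a charge of 0.26 e at the reactant end of the path and C7 with a charge of 0.22 e at the transition state. The remaining carbon appears as C1 with a charge of 0.18 e at the reactant end of the path and C1 with a charge of 0.18 e at the transition state.

What remains is the energy of the step. Here unless something else is named, an energy here is an electronic energy at M06-2X/def2-TZVP on geometries from B3LYP-D3(BJ)/def2-SVP in the gas phase, and a barrier is counted from the minimum at the reactant end of the path. The overall balance of the shift is a reaction energy in electronic energy between the minima at the two ends of the path at M06-2X/def2-TZVP//B3LYP-D3(BJ)/def2-SVP in the gas phase that comes to -15.7 kcal/mol. The climb to the saddle point comes out as a 63.8 kcal/mol barrier in electronic energy above the minimum at the reactant end of the path at M06-2X/def2-TZVP//B3LYP-D3(BJ)/def2-SVP in the gas phase. The blind forecast of 33.0 kcal/mol for the barrier in electronic energy above the minimum at the reactant end of the path at M06-2X/def2-TZVP//B3LYP-D3(BJ)/def2-SVP in the gas phase came out 30.8 kcal/mol too low.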